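`CCC(=O)C(C)(C)[C:7]#[CH:6].C[S:3][OH:2]>>CCC(=O)C(C)(C)/[CH:7]=[CH:6]/[S@:3](C)=[O:2]`

`CC(C)(c1ccco1)[C:7]#[CH:6].C[S:3][OH:2]>>CC(C)(c1ccco1)/[CH:7]=[CH:6]/[S@@:3](C)=[O:2]`

The pair shown is made of two reactions of a single class: from left to right as drawn, a syn addition of a sulfenic acid to an alkyne over five centres, giving the vinyl sulfoxide each time.

A single group separates the two reactions: the propanoyl member carries a propanoyl group, joined through its carbonyl carbon, at the position where the 2-furyl member carries a 2-furyl ring, joined through the ring carbon next to the ring oxygen. On the left-hand side of each reaction stand two molecules: a terminal alkyne, with C6 as its terminal carbon and C7 as its internal one, and a sulfenic acid, in which S3 bears a methyl group and O2, and O2 bears H2. On the right-hand side of each stands one molecule, the vinyl sulfoxide. Two bonds are new there: C7-H2 and C6-S3. One is gone: O2-H2. C7-C6, triple on the left-hand side, is double on the right-hand side, and the sulfur-oxygen bond, single on the left-hand side, is drawn double on the right-hand side. The changed group stands on neither C6 nor C7. It is bonded to a carbon bearing two methyl groups, and that carbon is bonded to C7, on both sides of each reaction.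

Which member has the lower, that is the more negative, reaction energy is said only for differences above 1.0 kcal/mol; one definition serves both members: right-hand side less left-hand side, taken between the separate, relaxed molecules of the two sides; what is compared throughout is the electronic reaction energy at B3LYP-D3(BJ)/def2-SVP; structures are not part of the comparison: reactants and products are the gas-phase ones in both media.

For the reaction energy in the gas phase the calculation returns -25.5 kcal/mol for the propanoyl member and -26.9 kcal/mol for the 2-furyl member, so that the 2-furyl member lies 1.4 kcal/mol lower.

In a conductor-like polarizable continuum model of acetonitrile the reaction energy of the propanoyl member is -25.7 kcal/mol and that of the 2-furyl member -27.0 kcal/mol; the two differ by 1.3 kcal/mol, with the 2-furyl member the lower.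

On paper, the 2-furyl member's reaction forwards and the propanoyl member's backwards add up to an exchange, whose energy is the 2-furyl member's reaction energy less the propanoyl member's.

On going from the gas phase to the conductor-like model of acetonitrile the reaction energy of the propanoyl member shifts by -0.2 kcal/mol, the one of the 2-furyl member by -0.1 kcal/mol; the difference reads -1.4 kcal/mol in the gas phase and -1.3 kcal/mol in the conductor-like model of acetonitrile and so changes by 0.1 kcal/mol.

From 172 reactions of this class 217 pairs were formed and counted: a pair's difference changes by a median of 0.5 kcal/mol, against 0.7 kcal/mol for a reaction energy alone, both as sizes; in eight pairs out of ten the change is 0.9 kcal/mol or less; for the 144 pairs that can be ranked in the gas phase, the ranking in the conductor-like model of acetonitrile is the same in 133, reversed in none and too close to call in 11; that count includes this pair.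

Looking ahead to the next pair of this class, take the difference as it stands in the gas phase and use that value in the conductor-like model of acetonitrile: eight pairs out of ten stay within 0.9 kcal/mol; the lower member stays the lower in 133 of 144 pairs that can be ranked; one reaction energy alone shifts by 0.7 kcal/mol in the median, more than the 0.5 kcal/mol of a difference but short of double; what is measured is the change of medium, not the error of the continuum model.

For this pair the rule is off by 0.1 kcal/mol, a miss within the 0.9 kcal/mol that covers eight pairs in ten; the 2-furyl member stays the lower member, in the gas phase and in the conductor-like model of acetonitrile.

How often such an estimate holds was counted on some computed cases of the class; for further cases it may hold less often.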